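Which bonds have to be made and broken in `CC[C@:8]1(c2ccco2)[CH2:6][C:9](=O)[O:3]1>>CC[C:8](c1ccco1)=[O:3].O=[C:9]=[CH2:6]`? Two bonds break, C6-C8 and O3-C9. No pair of atoms gains a bond that it lacked in the reactant. What is made comes from two existing ring bonds: C6-C9 and C8-O3 each rise to a double bond. As drawn, from left to right, this step is a [2+2] cycloreversion of a beta-lactone to a ketene and a carbonyl compound.

What is the reactant, then? It holds a four-membered ring of C8, C6, C9 and O3, closed as a cyclic ester. C8 is the ring carbon with four different attachments: O3, C6, an ethyl group and a furan ring, joined through the furan carbon next to the furan oxygen. That makes C8 a stereocentre, and the structure is drawn with one defined configuration. C6 is a methylene carbon between C8 and C9. C9 is the carbonyl carbon of the ester, with a doubly bonded oxygen outside the ring and single bonds to O3 and C6. O3 is the ring oxygen, the link between C9 and C8.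

Where does the cut run? Go round the ring and you see that C6-C8 and O3-C9 are opposite edges, so the ring comes apart into two fragments. What do you have at the end? The ring is gone, and two molecules stand in its place. One is a ketone, where C8 bears O3 as its carbonyl oxygen along with the ethyl group and the furan ring, and C8 is a stereocentre no longer. The other is ketene, where C6 keeps its two hydrogens and C9 keeps its outer oxygen. The furan ring and the ethyl group hold no bond that changes.

Barriers from the reactant at its lowest located minimum, in electronic energy, in the gas phase, on geometries optimised at B3LYP-D3(BJ)/def2-SVP. 44.5 kcal/mol at B3LYP-D3(BJ)/def2-SVP, 53.0 kcal/mol at ωB97M-V/def2-TZVP: this step's barrier moves by +8.5 kcal/mol between the two. In its class, 161 steps computed alike, the same change comes to +5.4 kcal/mol in the median and to between +3.5 kcal/mol and +7.9 kcal/mol in eight of ten: this step lies over the upper end of that span. A next step of this class computed alike: its barrier at B3LYP-D3(BJ)/def2-SVP plus the class's median, give or take 2.5 kcal/mol, is what to expect at ωB97M-V/def2-TZVP: it held in eight of ten or more of these steps. On this step itself 44.5 kcal/mol with the median added gives 49.9 kcal/mol, 3.1 kcal/mol from the 53.0 kcal/mol at ωB97M-V/def2-TZVP: outside that allowance.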